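`Br[C:3]#[N+:8][O-:9].C/[CH:2]=[N:7]/c1ccc(F)cc1`

What does putting a bromine in place of the hydrogen on C3 do to this ring closure?

Let us begin with what stays the same. Both reactions use the same partner, `C/[CH:2]=[N:7]/c1ccc(F)cc1`, with its double bond between C2 and N7. Both use the same three-atom unit on the other partner, C3, N8 and O9, drawn with a positive charge on N8 and a negative charge on O9. The bromo member, with its atom labels, runs `Br[C:3]#[N+:8][O-:9].C/[CH:2]=[N:7]/c1ccc(F)cc1>>C[C@@H:2]1[O:9][N:8]=[C:3](Br)[N:7]1c1ccc(F)cc1`. The hydrogen member starts from `C#[N+][O-]` and has the same labels.

Read the drawing atom by atom. C3-N7 forms and O9-C2 forms, so two bonds form in the same step. N7-C2 drops to a single bond, and C3-N8 goes from the triple bond drawn in the reactant to the double bond drawn in the product. The new ring has five atoms: C2, N7, C3, N8 and O9.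

The one change is the group on C3, bromo in one reaction and hydrogen in the other. That group therefore sits directly on an atom that gains a bond, while O9 lies two bonds away from C3 at the other end of the unit.

This leaves three questions. How high is each barrier? What happens at the transition state to the bond on C3, and to the bond at the other end? Where does each step end?

Take the energies to begin with: unless something else is named, an energy here is an electronic energy at ωB97M-V/def2-TZVP on geometries from B3LYP-D3(BJ)/def2-SVP in the gas phase and a barrier is counted from the separated molecules. With the group exchanged, going from the hydrogen member to the bromo member lowers the barrier in electronic energy above the separated molecules at ωB97M-V/def2-TZVP//B3LYP-D3(BJ)/def2-SVP in the gas phase by 4.5 kcal/mol, from 11.6 kcal/mol to 7.1 kcal/mol.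

Now look at each transition state. Begin with C3-N7, the new bond on the carbon that carries the group, and then go on to O9-C2. To follow how far each has come, we need one definition: by bond order is meant the Wiberg bond order in the IAO basis, at B3LYP-D3(BJ)/def2-SVP. How far has each bond come in the two members, and how evenly do they change? Here the two members are about the same in the mean share of their change in bond order that the two forming bonds have made, the share of its change in bond order that C3-N7 has made, the share of its change in bond order that O9-C2 has made and the synchronicity, all at the transition state. As for the position on the path, the transition state is early in both members.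

Next comes the end of the path. The product of the bromo member is `C[C@@H]1ON=C(Br)N1c1ccc(F)cc1`, and that of the hydrogen member is `C[C@@H]1ON=CN1c1ccc(F)cc1`. For these two, the reaction energy in electronic energy between the separate, relaxed molecules of the two sides at ωB97M-V/def2-TZVP//B3LYP-D3(BJ)/def2-SVP in the gas phase for the bromo member, -50.9 kcal/mol, is lower than that for the hydrogen member, -43.6 kcal/mol.

Finally, compare the barrier on the level used for the geometries: the barrier in electronic energy above the separated molecules at B3LYP-D3(BJ)/def2-SVP in the gas phase for the bromo member, 2.9 kcal/mol, is lower than that for the hydrogen member, 8.0 kcal/mol.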